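In `COC(=O)[N-:3][N+:2](C)=[CH2:8]`, N3 bears a formal negative charge and the methyl ester group, N2 bears a formal positive charge and a methyl group, and C8 is a methylene end joined to N2 by a double bond. In `C/[CH:5]=[CH:9]/[N+](=O)[O-]`, each carbon of the double bond C9-C5 carries one group: C9 the nitro group and C5 a methyl group, drawn trans to each other. The whole step as drawn is `COC(=O)[N-:3][N+:2](C)=[CH2:8].C/[CH:5]=[CH:9]/[N+](=O)[O-]>>COC(=O)[N:3]1[N:2](C)[CH2:8][C@@H:9]([N+](=O)[O-])[C@@H:5]1C`. As drawn, from left to right, this step is a 1,3-dipolar cycloaddition of an azomethine imine to an alkene. The product side holds one molecule, `COC(=O)[N:3]1[N:2](C)[CH2:8][C@@H:9]([N+](=O)[O-])[C@@H:5]1C`, with a five-membered ring in which N3, N2 and C8 come from the azomethine imine and C9 and C5 from the alkene. Two bonds form: C8-C9 joins the methylene end of the azomethine imine to the nitro-bearing carbon of the alkene, and N3-C5 joins the ester-bearing nitrogen to the methyl-bearing carbon. C8-N2 drops to a single bond, C9-C5 drops to a single bond, and no bond breaks. N2 and N3 carry no formal charge on the product side. C9 and C5 become stereocentres, each drawn with a defined configuration. The geometries, the harmonic frequencies and the energies all come from one level, B3LYP-D3(BJ)/def2-SVP in the gas phase; a reaction energy here is the product side's energy less the reactant side's, taken between the separate, relaxed molecules of the two sides; throughout this class two molecules become one; each species counts as an ideal gas at 1 atm, 298.15 K. The correction of this step is +18.2 kcal/mol: its reaction energy is -50.0 kcal/mol in electronic energy and -31.8 kcal/mol in free energy. By itself the entropy term is +14.4 kcal/mol: of two molecules' translation and rotation only one molecule's is left in the product; zero-point energy and thermal enthalpy make up the other +3.8 kcal/mol of the correction. Over 22,021 computed steps of every class in which two molecules become one (up to 28 non-hydrogen atoms), the correction has a median of +18.1 kcal/mol, and four in five lie between +16.1 kcal/mol and +19.7 kcal/mol; where no class is known, add 18.1 kcal/mol to the electronic reaction energy and keep a margin of 2.0 kcal/mol. The margin is too narrow for some kinds of joining, though, whose correction is only about 15 kcal/mol. The 238 steps counted for this class have their median correction at +18.7 kcal/mol, and four in five of the corrections lie between +17.7 kcal/mol and +19.7 kcal/mol; the step told here stands inside that range. With the class known, add 18.7 kcal/mol to a further step's electronic reaction energy to get the one in free energy, with a margin of 1.0 kcal/mol, as far as that range reaches from the median; the two margins come from how far the corrections scatter; the error of the level itself is in neither. For this step the coarser estimate is -31.9 kcal/mol, the computed value -31.8 kcal/mol: 0.1 kcal/mol away, inside the coarser rule's margin of 2.0 kcal/mol. Worked with the class's median, -50.0 kcal/mol plus 18.7 kcal/mol comes to -31.3 kcal/mol, 0.5 kcal/mol from the computed -31.8 kcal/mol, inside the class's margin of 1.0 kcal/mol; on this step the rule by the count of molecules is the closer of the two.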